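Start with the alkene `[CH2:6]=[C:10](C)CC#N`. C6 is a bare methylene end. C10 is the other alkene carbon, and it carries a methyl group and a methylene that leads on to a cyano group. The peracid `C[C:8](=[O:7])[O:1][OH:4]` has a chain of atoms worth reading slowly: the methyl-bearing carbon C8 holds the carbonyl oxygen O7 and the single-bonded O1, O1 is joined to O4, and O4 holds H4. O4 stands at the end of that chain, and O7 and O1 share the same carbon.

As drawn, the step runs `C[C:10](CC#N)=[CH2:6].C[C:8](=[O:7])[O:1][OH:4]>>C[C@@:10]1(CC#N)[CH2:6][O:4]1.C[C:8]([OH:7])=[O:1]`. As drawn, from left to right, this step is an epoxidation of an alkene by a peracid (the Prilezhaev reaction). The products are `C[C@@]1(CC#N)CO1`, which holds a three-membered ring, and `CC(=O)O`.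

Read off the drawing, C6-O4 forms, C10-O4 forms and H4-O7 forms, while O4-H4 breaks and O4-O1 breaks. C6-C10 drops to a single bond, C8-O7 drops to a single bond and O1-C8 rises to a double bond. O4 trades H4 and O1 for C6 and C10, and H4 moves across to O7. The drawing leaves open how high the climb is and in what order these bonds move.

The bond orders are of Wiberg's kind, in the IAO basis. The setting, unless another is named: electronic energy, B3LYP-D3(BJ)/def2-SVP, the gas phase, with a barrier measured from the complex of the two partners.

Take O4 and its bonds to C6, C10, H4 and O1: once 25% of the stretch of the path in which the bonds change lies behind, the electronic energy at B3LYP-D3(BJ)/def2-SVP in the gas phase has come to 16.8 kcal/mol above the complex of the two partners; C6-O4 measures 2.22 Å (bond order 0.18), C10-O4 measures 2.20 Å (0.15), H4-O7 measures 1.62 Å (0.14), O4-H4 measures 1.00 Å (0.72), O4-O1 measures 1.69 Å (0.71).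

Where does the transition state lie? 43% of the stretch of the path in which the bonds change lies before the transition state. How high does it stand? The calculation gives a barrier that comes to 19.6 kcal/mol in electronic energy above the complex of the two partners at B3LYP-D3(BJ)/def2-SVP in the gas phase. Beside it stands a barrier that comes to 28.7 kcal/mol in electronic energy above the complex of the two partners at ωB97M-V/def2-TZVP//B3LYP-D3(BJ)/def2-SVP in the gas phase.

And how far have the bonds come at that point? Early or late is judged here by the bond orders: on average the several forming and breaking bonds have come 30% of their way at the transition state (early under 40%, late over 60%), which makes it early; the place on the way, in per cent of the stretch, is a second measure. Which of the two new bonds to O4 has come further there? At the transition state, C6-O4 and C10-O4 are about equally far along. And of the two bonds that O4 gives up, which has come further? At the transition state, O4-O1 is further along than O4-H4.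

Do the bonds change together or one after the other? Along the path C6-O4 and C10-O4 change together, and along the path H4-O7 and O4-H4 change together. For the oxygen chain, along the path O4-O1 changes before O4-H4, and along the path H4-O7 lags behind O4-O1. Along the path the bonds change in one stage.

Now follow H4 between O4 and O7: once 98% of the stretch of the path in which the bonds change lies behind, the electronic energy at B3LYP-D3(BJ)/def2-SVP in the gas phase has come to 28.8 kcal/mol below the complex of the two partners; C6-O4 measures 1.57 Å (bond order 0.88), C10-O4 measures 1.59 Å (0.82), H4-O7 measures 1.00 Å (0.70), O4-H4 measures 1.60 Å (0.15), O4-O1 measures 2.30 Å (0.02).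

From the point at 98% of that stretch the energy has 27.6 kcal/mol yet to fall to the minimum at the product end of the path. The step carries a -56.4 kcal/mol reaction energy in electronic energy between the minima at the two ends of the path at B3LYP-D3(BJ)/def2-SVP in the gas phase.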